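`[H]/N=[C:8](\[OH:9])[C:6](C)(C)[C:3](N)=O`

I begin with the bonds. C3-O9 forms. C6-C3 breaks. C8-O9 breaks. That is my whole list of bonds made and cut, and I hold on to it.

Now the molecule, `[H]/N=[C:8](\[OH:9])[C:6](C)(C)[C:3](N)=O`. C6 is the quaternary carbon in the middle. It carries two methyl groups, the amide carbon C3, and the imidic acid carbon C8. C8 bears the hydroxyl oxygen O9 and is doubly bonded to its nitrogen. So the chain I care about runs from O9 through C8 and C6 to C3.

What has to happen? The hydroxyl group leaves C8 and lands on C3. C3 lets go of C6 in the same step. Then C3 keeps its amino group and its carbonyl oxygen, takes O9 with its hydrogen, and departs as `NC(=O)O`. What remains is C6 with its two methyl groups, C8 and the nitrogen: `C[C:6](C)=[C:8]=N`. In that fragment C6-C8 rises to a double bond, as the drawn product shows.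

I count the atoms that take part: C3, O9, C8, C6. At the saddle point the reacting atoms form a ring of four atoms. I commit to that picture and move on.

Now the questions. How high is the climb to this saddle point? What does the step cost from one end to the other? And what does the number become when other levels are applied as single points to the optimised saddle point and its two minima?

I need a convention before any energy: the level is B3LYP-D3(BJ)/def2-SVP in the gas phase and the energies are given in electronic energy, unless something else is named; a barrier is counted from the minimum at the reactant end of the path.

At the geometry's own level, the calculation gives a barrier in electronic energy above the minimum at the reactant end of the path at B3LYP-D3(BJ)/def2-SVP in the gas phase that comes to 83.2 kcal/mol. For the step from end to end I note a reaction energy of 27.2 kcal/mol in electronic energy between the minima at the two ends of the path at B3LYP-D3(BJ)/def2-SVP in the gas phase.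

Next I take away the dispersion term and keep the basis set. Here I find a barrier in electronic energy above the minimum at the reactant end of the path at B3LYP/def2-SVP//B3LYP-D3(BJ)/def2-SVP in the gas phase that comes to 82.7 kcal/mol. Against the starting level, going from B3LYP-D3(BJ)/def2-SVP to B3LYP/def2-SVP//B3LYP-D3(BJ)/def2-SVP, in electronic energy in the gas phase, moves the barrier, counted from the minimum at the reactant end of the path, by 0.5 kcal/mol, which counts as about the same. The two ends are separated by a reaction energy of 25.1 kcal/mol in electronic energy between the minima at the two ends of the path at B3LYP/def2-SVP//B3LYP-D3(BJ)/def2-SVP in the gas phase.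

Then on to the second single-point level. The saddle point now stands at a barrier in electronic energy above the minimum at the reactant end of the path at M06-2X/def2-TZVP//B3LYP-D3(BJ)/def2-SVP in the gas phase that comes to 83.2 kcal/mol. In terms of the shift, going from B3LYP-D3(BJ)/def2-SVP to M06-2X/def2-TZVP//B3LYP-D3(BJ)/def2-SVP, in electronic energy in the gas phase, moves the barrier, counted from the minimum at the reactant end of the path, by 0.0 kcal/mol, which counts as about the same. Beside it comes a reaction energy of 25.0 kcal/mol in electronic energy between the minima at the two ends of the path at M06-2X/def2-TZVP//B3LYP-D3(BJ)/def2-SVP in the gas phase.

One level is left. It yields a barrier in electronic energy above the minimum at the reactant end of the path at ωB97M-V/def2-TZVP//B3LYP-D3(BJ)/def2-SVP in the gas phase that comes to 81.9 kcal/mol, along with a reaction energy of 27.1 kcal/mol in electronic energy between the minima at the two ends of the path at ωB97M-V/def2-TZVP//B3LYP-D3(BJ)/def2-SVP in the gas phase. As for the shift, going from B3LYP-D3(BJ)/def2-SVP to ωB97M-V/def2-TZVP//B3LYP-D3(BJ)/def2-SVP, in electronic energy in the gas phase, lowers the barrier, counted from the minimum at the reactant end of the path, by 1.3 kcal/mol.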